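At the reactant end of the path stand two separate molecules, and their reacting atoms carry labels: `[CH2:7]=[S+:5][O-:9].FC(F)(F)[C:8]1=[CH:2]CCC1>>FC(F)(F)[C@:8]12CCC[C@H:2]1[O:9][S:5][CH2:7]2`. The step drawn here, read from left to right, is a 1,3-dipolar cycloaddition of a sulfine (a thiocarbonyl oxide) to an alkene. The ring that holds the reacting double bond sits under the dipole's middle atom, and the group on that ring's reacting carbon points away from that atom.

Read the left side atom by atom. In the sulfine, C7 is a methylene end joined by a double bond to S5, and S5 in turn holds O9 by a single bond. S5 carries the positive formal charge and O9 the negative one. In the alkene, C8 and C2 are joined by the double bond. C8 bears the trifluoromethyl group, and C2 bears one hydrogen. The alkene's carbon ring has five members.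

The right side shows what has to change. Two bonds form: C7-C8 and O9-C2. C7-S5 drops to a single bond, and C8-C2 drops to a single bond. The product holds two five-membered rings that share one bond, and one of these rings contains a sulfur atom and an oxygen atom next to each other. C8 then has four carbon neighbours: the carbon of the trifluoromethyl group, C7, C2 and a methylene carbon of the old ring. S5 has C7 and O9 as its two neighbours. Open are the place of the transition state on the path, its height, and how far the bond changes have come there.

Two conventions apply from here on. Unless something else is named, an energy here is an electronic energy at B3LYP-D3(BJ)/def2-SVP in the gas phase, and a barrier is counted from the complex of the two partners. Bond orders are Wiberg bond orders in the IAO basis. Look to C7-C8 and O9-C2, the two new bonds: 23% into the stretch of the path in which the bonds change, the electronic energy at B3LYP-D3(BJ)/def2-SVP in the gas phase stands at 12.5 kcal/mol above the complex of the two partners; C7-C8 is 2.53 Å long (bond order 0.13), O9-C2 is 2.35 Å long (0.14).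

Where does the transition state lie? The transition state lies at 44% of the stretch of the path in which the bonds change.

How far have the bond changes come at the transition state? Judged by how far the bond changes have come at the transition state, 34% on average (under 40% early, over 60% late), the transition state is early; the per cent of the stretch says where it lies on the way, which is another measure. The path has a single stage.

How high does the transition state stand? The calculation gives a barrier in electronic energy above the complex of the two partners at B3LYP-D3(BJ)/def2-SVP in the gas phase that comes to 16.3 kcal/mol. Beside it stands a barrier in electronic energy above the complex of the two partners at ωB97M-V/def2-TZVP//B3LYP-D3(BJ)/def2-SVP in the gas phase that comes to 24.9 kcal/mol.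

Back to C7-C8 and O9-C2: 75% into the stretch of the path in which the bonds change, the electronic energy at B3LYP-D3(BJ)/def2-SVP in the gas phase stands at 0.9 kcal/mol below the complex of the two partners; C7-C8 is 1.89 Å long (bond order 0.80), O9-C2 is 1.84 Å long (0.71). At 75% of that stretch the path is not yet at its end: the energy there lies 38.2 kcal/mol above the minimum at the product end of the path. The step has a -39.1 kcal/mol reaction energy in electronic energy between the minima at the two ends of the path at B3LYP-D3(BJ)/def2-SVP in the gas phase. The def2-SVP basis is too small for the bonds of oxidised sulfur. On the same geometries the more reliable ωB97M-V/def2-TZVP gives this step a reaction energy of -33.0 kcal/mol.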